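Question: for the step `CC(C)[N:8]=[N+:7]=[N-:3].FC(F)(F)OC[C:9]#[CH:5]>>CC(C)[n:8]1[n:7][n:3][cH:5][c:9]1COC(F)(F)F`, how high is the barrier, how long are the two forming bonds at the transition state, and where on the path does that transition state stand?

On seeing the structures, the forecaster thought that the isopropyl group on N8 and the trifluoromethoxymethyl arm on C9 would be forced toward each other in the forming ring. As drawn, from left to right, this step is a 1,3-dipolar cycloaddition of an azide to an alkyne. Partner A is `CC(C)[N:8]=[N+:7]=[N-:3]`, which bears N3, N7 and N8, and partner B is `[CH:5]#[C:9]COC(F)(F)F`, which bears C5 and C9. In the drawing, N8 is the azide nitrogen that bears the isopropyl group, N3 is the terminal azide nitrogen, C9 is the alkyne carbon that bears the methylene of the trifluoromethoxy arm, and C5 is the alkyne carbon that carries hydrogen. N8-C9 and N3-C5 are the two new bonds, and they close a five-membered ring that also holds N7.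

The forecaster reasoned that the pairing of the two substituted atoms should hold back N8-C9. It reasoned that the trifluoromethoxy group should slightly polarize the alkyne and lower its energy. The forecaster argued that this should help the terminal nitrogen N3 interact with C5. It expected N3-C5 to be the more advanced bond at the transition state and N8-C9 to trail it. The forecaster expected both distances at that point to stay well beyond bonding. The forecaster concluded that the transition state would be central. For the barrier, the forecaster assumed a penalty from the same pairing, and it reasoned that the withdrawing group would partly offset that penalty.

The calculation locates a saddle point, with a single imaginary frequency of 425i cm-1, and the path has a single stage. On the question of the lengths, the optimised structure has an N8-C9 distance of 2.21 Å at the transition state. The forecast of 2.32 Å for N8-C9 was 0.11 Å too long, which counts as a hit. At the terminal alkyne carbon the same structure has an N3-C5 distance of 2.13 Å. The forecast of 2.15 Å for N3-C5 was 0.02 Å too long, which counts as a hit. The ring finished at the other end of the path carries an N8-C9 distance of 1.36 Å at the product end of the path and an N3-C5 distance of 1.36 Å.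

How far have the bonds come at the saddle point? By bond order is meant the Wiberg bond order in the IAO basis, by charge the IAO charge, at B3LYP-D3(BJ)/def2-SVP. By this measure the forming bonds stand at an N8-C9 bond order of 0.27 at the transition state and an N3-C5 bond order of 0.32. In the two partners' own frameworks the saddle point keeps an N7-N3 bond order of 2.09 and a C9-C5 bond order of 2.53. N8-C9 has covered 21% of the way to its product bond order, and N3-C5 has covered 23% of the way to its product bond order. On average the two forming bonds stand at 22% of their change in bond order. The calculation's measure of balance between them is a synchronicity of 0.95 at the transition state. N3-C5 and N8-C9 are about equally far along at the transition state. The blind forecast that the transition state would be central does not hold: the transition state is early.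

For the energies, what follows is electronic energy at ωB97M-V/def2-TZVP on geometries from B3LYP-D3(BJ)/def2-SVP in the gas phase, with each barrier counted from the complex of the two partners, wherever nothing else is named. Reaching the saddle point costs each partner a distortion, and the electronic distortion energy of partner A at B3LYP-D3(BJ)/def2-SVP in the gas phase, 17.6 kcal/mol, is larger than that of partner B, 8.8 kcal/mol. Against this cost stands an electronic interaction energy of -16.8 kcal/mol between the two distorted partners at the transition state at B3LYP-D3(BJ)/def2-SVP in the gas phase. In the frontier orbitals of the two partners, the gap from the HOMO of partner B to the LUMO of partner A at B3LYP-D3(BJ)/def2-SVP, 7.3 eV, is larger than the gap from the HOMO of partner A to the LUMO of partner B at B3LYP-D3(BJ)/def2-SVP, 6.9 eV. Over the whole path there is a reaction energy that comes to -71.8 kcal/mol in electronic energy between the minima at the two ends of the path at ωB97M-V/def2-TZVP//B3LYP-D3(BJ)/def2-SVP in the gas phase.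

The last question is the height of the barrier. On the geometries optimised at B3LYP-D3(BJ)/def2-SVP, the saddle point's and those of the minima on both sides, the barrier in electronic energy above the complex of the two partners in the gas phase comes to 17.5 kcal/mol at B3LYP-D3(BJ)/def2-SVP, 16.6 kcal/mol at B3LYP-D3(BJ)/6-31G(d), 16.7 kcal/mol at PBE0-D3(BJ)/def2-SVP, 23.6 kcal/mol at ωB97X-D/def2-TZVP and 22.0 kcal/mol at ωB97M-V/def2-TZVP. The blind forecast of 25.0 kcal/mol for the barrier in electronic energy above the complex of the two partners at ωB97M-V/def2-TZVP//B3LYP-D3(BJ)/def2-SVP in the gas phase was 3.0 kcal/mol too high.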